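The forecaster could see the drawn structures at both ends of the step and the bonds that change. It could see no number of the calculation: no barrier, no distance, no bond order.

The step as drawn is `C[B:1](C)[C@@H:7]1[CH:2]=[CH:9][CH:3]=[C:5]1c1ccc(F)cc1>>C[B:1](C)[C@:5]1(c2ccc(F)cc2)[CH:7]=[CH:2][CH:9]=[CH:3]1`.

The step drawn here, read from left to right, is a [1,5]-sigmatropic shift of a boryl group around a cyclopentadiene ring.

What do the drawings themselves settle? Both ends of the step hold a five-membered carbon ring. Its atoms run C7, C2, C9, C3, C5 and back to C7. On the left, C7 is the saturated ring carbon: it carries a hydrogen and the boron atom B1 with its two methyl groups. Its neighbour C5 carries the aryl ring and is doubly bonded to C3, and a second double bond joins C2 and C9. On the right, B1 is bonded to C5, which is now saturated and bears both the boron and the aryl ring. B1-C5 forms and B1-C7 breaks. C7-C2 and C3-C9 each rise to a double bond, while C5-C3 and C9-C2 each drop to a single bond. The two methyl groups stay on boron, and C7 keeps its hydrogen.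

What should the top of this path look like to someone holding only these drawings? The forecaster reasoned that the empty p orbital on boron could bridge both carbons at once. It pictured a bridged transition state with B1 bound to C5 and C7 by partial bonds. The forecaster thought that boron would accept electron density from the diene during the shift. The ring should flatten toward an allyl-like arrangement. The forecaster judged that this bridging would ease the shift. It reasoned that the two methyl groups would leave the bridging open. The product should give up the conjugation between the aryl ring and the diene, and it should lie somewhat above the reactant. The forecaster concluded that the transition state would be central, with both bonds to boron clearly partial. It guessed one figure for the barrier and one for each of the two distances.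

What does the calculation find at the top of the path? The optimised saddle point has a single imaginary frequency of 236i cm-1. Of the stretching of the two forming and breaking bonds in the imaginary mode, B1-C7 makes up 69%.

What becomes of the bond between B1 and C7? The reactant has a B1-C7 distance of 1.61 Å at the reactant end of the path. The saddle point has a B1-C7 distance of 1.87 Å at the transition state. The forecast of 1.80 Å for B1-C7 came out 0.07 Å too short, which counts as a hit.

And the new bond at C5? The product has a B1-C5 distance of 1.64 Å at the product end of the path. The saddle point has a B1-C5 distance of 1.76 Å at the transition state. The forecast of 1.92 Å for B1-C5 came out 0.16 Å too long.

Where on the path does the saddle point stand? By bond order is meant the Wiberg bond order in the IAO basis, by charge the IAO charge, at B3LYP-D3(BJ)/def2-SVP. The partial bonds to boron are B1-C5 with a bond order of 0.58 at the transition state and B1-C7 with a bond order of 0.44. Around the ring, the saddle point shows C7-C2 with a bond order of 1.37 and C3-C9 with a bond order of 1.53. Beside them stand C5-C3 with a bond order of 1.18 and C9-C2 with a bond order of 1.37. For the two bonds at boron, B1-C5 has covered 70% of the way to its product bond order, and B1-C7 has covered 62% of the way to its product bond order. The two forming and breaking bonds have made 66% of their change in bond order on average. The same structure has a synchronicity of 0.94 at the transition state. The blind forecast that the transition state would be central does not hold: the transition state is late.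

That leaves the height of the climb, which the drawings alone cannot give. The level is ωB97M-V/def2-TZVP//B3LYP-D3(BJ)/def2-SVP in the gas phase and the energies are given in electronic energy, unless something else is named; a barrier is counted from the minimum at the reactant end of the path. The step comes with a reaction energy of 5.9 kcal/mol in electronic energy between the minima at the two ends of the path at ωB97M-V/def2-TZVP//B3LYP-D3(BJ)/def2-SVP in the gas phase.

Going from the gas phase to the SMD (solvation model based on density) continuum model of acetonitrile at B3LYP-D3(BJ)/def2-SVP, in electronic energy, moves the barrier, counted from the reactant at its lowest located minimum, by 0.5 kcal/mol, which counts as about the same. Going from the gas phase to the SMD (solvation model based on density) continuum model of toluene at B3LYP-D3(BJ)/def2-SVP, in electronic energy, moves the barrier, counted from the reactant at its lowest located minimum, by 0.3 kcal/mol, which counts as about the same.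

Then the method itself. Keeping the structures of the saddle point and of the minima on both sides as B3LYP-D3(BJ)/def2-SVP gave them, the barrier in electronic energy above the minimum at the reactant end of the path in the gas phase is 9.6 kcal/mol at B3LYP-D3(BJ)/def2-SVP, 10.3 kcal/mol at B3LYP-D3(BJ)/def2-TZVP, 7.2 kcal/mol at M06-2X/6-311+G(d,p), 7.4 kcal/mol at M06-2X/def2-TZVP and 7.5 kcal/mol at ωB97M-V/def2-TZVP. The blind forecast of 14.0 kcal/mol for the barrier in electronic energy above the minimum at the reactant end of the path at ωB97M-V/def2-TZVP//B3LYP-D3(BJ)/def2-SVP in the gas phase came out 6.5 kcal/mol too high.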